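`C[C:8](C)=[S+:1][O-:2].CC[C:7](C(=O)OC)=[CH2:9]`

Notes to self, straight off the drawing: two methyl groups sit on C8, the carbon end of the carbon-sulfur-oxygen chain, while the other molecule has an ethyl group and a methoxycarbonyl group on C7, and C9 is a bare methylene end. The reaction as drawn: `C[C:8](C)=[S+:1][O-:2].CC[C:7](C(=O)OC)=[CH2:9]>>CC[C@@:7]1(C(=O)OC)[O:2][S:1][C:8](C)(C)[CH2:9]1`.

As drawn, from left to right, this step is a 1,3-dipolar cycloaddition of a sulfine (a thiocarbonyl oxide) to an alkene.

Left side, two molecules. The sulfine is the chain C8, S1, O2: C8 is double-bonded to S1, S1 carries a formal plus charge, and O2, singly bound to S1, carries a formal minus charge. The alkene has its double bond between C7 and C9. Right side, one neutral molecule built on a saturated ring of five atoms: C7, O2, S1, C8, C9. Two bonds are new, C8-C9 and O2-C7. C8-S1 drops to a single bond, and C9-C7 drops to a single bond; no bond is gone outright. On the product side, C8 bears S1, C9 and its two methyl groups. C7 has four different neighbours, namely O2, C9, the ethyl group and the methoxycarbonyl group, and it is drawn with one defined configuration.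

A reaction energy is the difference between the separate, relaxed molecules of the two sides; electronic energies in the gas phase are used throughout; the two levels differ in how the energy is computed, not in the structures: the geometries are those of B3LYP-D3(BJ)/def2-SVP. For this step the calculation gives a reaction energy of -38.4 kcal/mol at B3LYP-D3(BJ)/def2-SVP and of -32.2 kcal/mol at ωB97M-V/def2-TZVP; that is a shift of +6.2 kcal/mol. For this class (512 counted steps), the median shift is +8.1 kcal/mol and eight of ten fall between +6.5 kcal/mol and +9.6 kcal/mol; among those counted, this step lies under that span. For a further step of this class, the estimate of the reaction energy at ωB97M-V/def2-TZVP is the value at B3LYP-D3(BJ)/def2-SVP plus 8.1 kcal/mol, allowing 1.6 kcal/mol, as far as that span reaches from the median; the margin is on the shift between the two levels alone, not on how accurate either level is. Worked on this step, -38.4 kcal/mol plus 8.1 kcal/mol makes -30.3 kcal/mol; at ωB97M-V/def2-TZVP the calculation gives -32.2 kcal/mol; the difference, 1.9 kcal/mol, is outside the margin.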